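Which bonds change in this step, `[CH:3]#[N+:4][CH2-:6].CN(C)C(=O)[C:2](C)=[CH2:5]>>CN(C)C(=O)[C@@:2]1(C)[CH2:6][N:4]=[CH:3][CH2:5]1`, and what does the drawing show at the reacting atoms?

Two bonds have to be made, C3-C5 and C6-C2, and none has to be broken. The step drawn here, read from left to right, is a 1,3-dipolar cycloaddition of a nitrile ylide to an alkene. The nitrile ylide is a chain of three heavy atoms. C3 carries one hydrogen and is joined by a triple bond to N4, which bears the formal positive charge. C6 is a methylene carbon with the formal negative charge, singly bonded to N4. The alkene has a methylene end at C5, double-bonded to C2, and C2 carries a methyl group and the dimethylamide group. The new bond C3-C5 joins the hydrogen-bearing end of the chain to the methylene end of the alkene, and the new bond C6-C2 joins the other end of the chain to the substituted alkene carbon. C5-C2 drops to a single bond, and the triple bond at N4 becomes a double bond to C3, with both formal charges gone. In the product the five-membered ring holds C2, C6, N4, C3 and C5, and C2 is a stereocentre.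

Every barrier here is an electronic energy at B3LYP-D3(BJ)/def2-SVP; a solvent model enters by single points alone, on the geometries optimised in the gas phase; barriers are heights above the separated molecules. For this step the calculation gives a barrier of 3.6 kcal/mol in the gas phase and of 4.7 kcal/mol in a conductor-like polarizable continuum model of acetonitrile; the shift with the change of medium is +1.1 kcal/mol. In the class as counted, 166 steps, the median of the shifts is +1.8 kcal/mol, and +0.8 kcal/mol to +2.7 kcal/mol is the span of eight in ten; this step is one of the counted; it lies within that span. If a further step of this class is in question, to get the barrier in the conductor-like model of acetonitrile, add 1.8 kcal/mol to the one in the gas phase; the margin on that is 1.0 kcal/mol, the farthest that the span runs from its median; the margin is as wide as the shift scatters in the class and says nothing of a model's accuracy; with 1.0 kcal/mol of margin on 1.8 kcal/mol, eight cases of ten share the sign of the shift, while its size runs from +0.8 kcal/mol to +2.7 kcal/mol. Carried out on this step, the rule gives 3.6 kcal/mol plus 1.8 kcal/mol, that is 5.4 kcal/mol; in the conductor-like model of acetonitrile the calculation finds 4.7 kcal/mol, a distance of 0.7 kcal/mol, inside the margin; had nothing been added, 1.1 kcal/mol would lie between the two.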